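`FC(F)S[C:4]([O:7][CH2:2][CH:6]=[CH2:1])=[S:5]`

The bond to be made is S5-C1 and the bond to be broken is O7-C2, in the reaction `FC(F)S[C:4]([O:7][CH2:2][CH:6]=[CH2:1])=[S:5]>>FC(F)S[C:4](=[O:7])[S:5][CH2:1][CH:6]=[CH2:2]`. On the left, C4 carries S5 by a double bond, O7 by a single bond, and a further sulfur that bears the difluoromethyl group. O7 also holds an allyl chain at C2, and that chain runs from C2 through C6 to the terminal carbon C1, with its double bond between C6 and C1. On the right, S5 holds the same chain at C1. The chain keeps its three carbons in the same sequence, C2, C6, C1, on both sides. C4 keeps its three neighbours: S5, O7 and the sulfur of the difluoromethyl group.

The drawn bonds around the two reacting ends change as well. C4-O7 rises to a double bond, and S5-C4 drops to a single bond. C2-C6 rises to a double bond, and C6-C1 drops to a single bond.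

The step drawn here, read from left to right, is a concerted [3,3] rearrangement of an O-allylic thiono compound to the S-allylic thiolo compound. S5, C4, O7, C2, C6 and C1 are the reacting atoms; at the saddle point they form a ring of six atoms, with the shape of a boat.

The path through that ring can now be followed from its reactant end. For the energies along it, the level here is B3LYP-D3(BJ)/def2-SVP in the gas phase and the kind of energy electronic energy, save where another is named; a barrier is measured from the minimum at the reactant end of the path. For the bonds, bond orders are Wiberg bond orders in the IAO basis. Along the path, the atoms to look at are S5, C1, O7 and C2: 3% into the stretch of the path in which the bonds change, the electronic energy at B3LYP-D3(BJ)/def2-SVP in the gas phase stands at 14.1 kcal/mol above the minimum at the reactant end of the path; S5-C1 is 2.92 Å long (bond order 0.04), O7-C2 is 1.53 Å long (0.80).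

Where does the transition state lie? The transition state lies at 32% of the stretch of the path in which the bonds change. Judged by how far the bond changes have come, the transition state is early. At this saddle point, O7-C2 is further along than S5-C1 at the transition state.

How high does that saddle point stand? The calculation gives a barrier of 22.1 kcal/mol above the minimum at the reactant end of the path, in electronic energy at B3LYP-D3(BJ)/def2-SVP in the gas phase. Beside it stands a barrier of 27.5 kcal/mol above the minimum at the reactant end of the path, in electronic energy at ωB97M-V/def2-TZVP//B3LYP-D3(BJ)/def2-SVP in the gas phase.

Do S5-C1 and O7-C2 change together, or one after the other? Along the path O7-C2 changes before S5-C1. In figures, O7-C2 has made half of its change by 29% of the stretch of the path in which the bonds change, and S5-C1 has made half of its change by 53% of that stretch. Along the path the bonds change in one stage.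

Beyond the saddle point, the atoms to look at are again S5, C1, O7 and C2: 96% into the stretch of the path in which the bonds change, the electronic energy at B3LYP-D3(BJ)/def2-SVP in the gas phase stands at 2.0 kcal/mol above the minimum at the reactant end of the path; S5-C1 is 2.00 Å long (bond order 0.86), O7-C2 is 2.61 Å long (0.02).

The path goes on beyond the point at 96% of that stretch: the energy there is still 16.6 kcal/mol above the minimum at the product end of the path. The calculation finds a reaction energy between the minima at the two ends of the path, in electronic energy at B3LYP-D3(BJ)/def2-SVP in the gas phase that comes to -14.6 kcal/mol.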